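The question is how high the barrier is for the step `O=[C:4]1[CH2:1][C:6](C(F)F)=[C:8](Cl)[CH2:9][O:7]1>>O=[C:4]=[O:7].FC(F)[C:6](=[CH2:1])[C:8](Cl)=[CH2:9]`, and what the saddle point looks like in its two breaking bonds, C1-C4 and C9-O7.

The forecaster thought of both ring bonds lengthening together, though not equally. The structures show what is at stake. The ring has six atoms: C4 carries the carbonyl oxygen and is bound to C1 and O7, C9 joins O7 to C8, C8 bears the chlorine, and C6 bears the difluoromethyl group. C6 and C8 share the ring double bond. On the way to carbon dioxide `O=[C:4]=[O:7]` and the diene `[CH2:9]=[C:8](Cl)[C:6](=[CH2:1])C(F)F`, C1-C4 breaks and C9-O7 breaks. C1-C6 rises to a double bond, C8-C9 rises to a double bond, and O7-C4 rises to a double bond, while C6-C8 drops to a single bond. C1 and C9 become the two methylene ends of the diene. As drawn, from left to right, this step is a retro-hetero-Diels-Alder loss of carbon dioxide from a 3,6-dihydro-2-pyranone to a diene.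

The forecaster judged that C9-O7 would be weaker and more polar than C1-C4. Stretching it should pull negative charge onto O7, where the departing carbon dioxide could absorb it. The forecaster mistakenly thought that positive character at C9 should spread into C8, the middle carbon of the allyl unit, whereas such a charge spreads to the far end, C6. The forecaster expected C9-O7 to be slightly longer than C1-C4 at the transition state. On the height of the barrier, the forecaster reasoned that two strong sigma bonds would have to break. It expected the only compensation to come from the strong double bonds of carbon dioxide and the entropy of fragmentation. It concluded that the step would demand very forcing thermal conditions. The forecaster pictured a central transition state.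

Now the calculation. The level is M06-2X/def2-TZVP//B3LYP-D3(BJ)/def2-SVP in the gas phase and the energies are given in free energy (harmonic, 1 M), unless something else is named; a barrier is counted from the minimum at the reactant end of the path. For the climb, the calculation gives a barrier in free energy (harmonic, 1 M) above the minimum at the reactant end of the path at M06-2X/def2-TZVP//B3LYP-D3(BJ)/def2-SVP in the gas phase that comes to 51.1 kcal/mol. The blind forecast of 45.0 kcal/mol for the barrier in free energy (harmonic, 1 M) above the minimum at the reactant end of the path at M06-2X/def2-TZVP//B3LYP-D3(BJ)/def2-SVP in the gas phase came out 6.1 kcal/mol too low. The step as a whole comes to a reaction energy of -5.5 kcal/mol in free energy (harmonic, 1 M) between the minima at the two ends of the path at M06-2X/def2-TZVP//B3LYP-D3(BJ)/def2-SVP in the gas phase.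

Next, the geometry of the two bonds being cut. The carbon-carbon bond runs from C1-C4 at 1.52 Å at the reactant end of the path to C1-C4 at 1.80 Å at the transition state. The forecast of 2.05 Å for C1-C4 came out 0.25 Å too long. The carbon-oxygen bond opens from C9-O7 at 1.42 Å at the reactant end of the path to C9-O7 at 2.13 Å at the transition state. The forecast of 2.15 Å for C9-O7 came out 0.02 Å too long, which counts as a hit.

The motion across the saddle is carried by a single imaginary frequency of 621i cm-1, and the path has a single stage. Of the stretching of the two breaking bonds in the imaginary mode, C1-C4 makes up 66%.

What remains is the look of the structure in terms of bonding, and bond orders give the measure: charges are IAO charges and bond orders are Wiberg bond orders in the IAO basis, at B3LYP-D3(BJ)/def2-SVP. The two breaking bonds show a C1-C4 bond order of 0.58 at the transition state and a C9-O7 bond order of 0.31. Elsewhere in the ring the calculation has a C1-C6 bond order of 1.31, a C8-C9 bond order of 1.46 and an O7-C4 bond order of 1.51. Beside these stands a C6-C8 bond order of 1.36. C1-C4 has covered 40% of the way to its product bond order, and C9-O7 has covered 67% of the way to its product bond order. At the transition state, C9-O7 is further along than C1-C4. On average the two breaking bonds stand at 54% of their change in bond order at the transition state. The blind forecast that the transition state would be central holds: the saddle point is central.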